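Bonds to make and break, by label, in `COc1cccc(C[S:6][O:9][CH2:2][C:5]#[CH:1])c1>>COc1cccc(C[S@@:6]([CH:1]=[C:5]=[CH2:2])=[O:9])c1`: C1-S6 forms, C2-O9 breaks. As drawn, from left to right, this step is a [2,3]-sigmatropic rearrangement of a propargylic sulfenate to an allenyl sulfoxide.

Note to self, start with the reactant. It is an open chain hanging off one benzene ring, and that ring carries two groups meta to each other: a methoxy group and a benzylic methylene. The benzylic methylene is bonded to S6, which has just two single bonds here, one to that carbon and one to O9. O9 carries the propargyl chain: C2 is a methylene bonded to O9 and C5, C5 is joined to C1 by a triple bond, and C1 is the terminal carbon with one hydrogen. Along the chain, S6 and C1 are four bonds apart, through O9, C2 and C5.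

Neither the benzene ring nor the methoxy group nor the benzylic carbon has a bond on the list of changes. The reacting atoms are C1, C5, C2, O9 and S6, and at the saddle point they form a ring of five atoms. In the same step C5-C2 rises to a double bond and O9-S6 rises to a double bond, while C1-C5 is a triple bond in the reactant and a double bond in the product.

New in the product: C1 keeps its hydrogen and now bears S6, C5 carries two double bonds, C2 is a terminal methylene with no oxygen on it, and O9 is bonded to S6 alone. S6 is drawn with a defined configuration.

Barriers from the reactant at its lowest located minimum, in electronic energy, in the gas phase, on geometries optimised at B3LYP-D3(BJ)/def2-SVP. At M06-2X/def2-TZVP this step's barrier is 25.2 kcal/mol, at ωB97M-V/def2-TZVP 23.5 kcal/mol: a move by -1.7 kcal/mol. For that change the class's median is -1.8 kcal/mol over 66 steps computed alike; eight of ten lie between -2.5 kcal/mol and -1.5 kcal/mol; this step lies inside that span. Add the class's median to a barrier at M06-2X/def2-TZVP: in eight of ten or more of these steps the sum lay within 0.7 kcal/mol of the barrier at ωB97M-V/def2-TZVP; on a next step of the class allow for as much. On this step itself 25.2 kcal/mol with the median added gives 23.4 kcal/mol, 0.1 kcal/mol from the 23.5 kcal/mol at ωB97M-V/def2-TZVP: within that allowance; taken as it is, the barrier at M06-2X/def2-TZVP misses that at ωB97M-V/def2-TZVP by 1.7 kcal/mol; this step is one of the 66 steps counted.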